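`CC(=O)O[C:2](/[CH:7]=[CH:5]\[CH:3]=[CH:4]/[C:6](C)=[CH2:11])=[CH2:8]`

Notes to self: one saddle point, several barriers. Start from the drawing. C2 carries the acetoxy group and the methylene end C8. C6 carries a methyl group and the methylene end C11. Between C2 and C6 runs the chain of C7, C5, C3 and C4, with alternating double bonds.

The reaction as drawn: `CC(=O)O[C:2](/[CH:7]=[CH:5]\[CH:3]=[CH:4]/[C:6](C)=[CH2:11])=[CH2:8]>>CC(=O)O/[C:2]1=[CH:7]/[CH:5]=[CH:3]\[CH:4]=[C:6](\C)[CH2:11][CH2:8]1`.

Reading across, C11-C8 forms, C2-C8 drops to a single bond, and C11-C6 drops to a single bond. Along the chain, C7-C2, C3-C5 and C6-C4 each rise to a double bond, while C5-C7 and C4-C3 each drop to a single bond. The product `CC(=O)O/C1=C/C=C\C=C(\C)CC1` has an eight-membered ring.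

As drawn, from left to right, this step is an 8 pi electrocyclic ring closure of an octatetraene.

The barrier is counted from the lowest conformer of the tetraene; the reactant end of the computed path is a coiled form of the chain that lies above that conformer, so the small height over that end is not the barrier of the reaction.

So what is open? How high is the barrier of this step, and what number does each kind of energy give for the same saddle point? How far does it move when the same geometries go to other levels? And where does it stand in a continuum medium?

The convention comes first: unless something else is named, an energy here is an electronic energy at ωB97M-V/def2-TZVP on geometries from B3LYP-D3(BJ)/def2-SVP in the gas phase and a barrier is counted from the reactant at its lowest located minimum.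

The calculation gives an 11.1 kcal/mol barrier at ωB97M-V/def2-TZVP//B3LYP-D3(BJ)/def2-SVP in the gas phase, in electronic energy, above the reactant at its lowest located minimum. Next comes an 11.0 kcal/mol barrier at ωB97M-V/def2-TZVP//B3LYP-D3(BJ)/def2-SVP in the gas phase, in electronic energy with zero-point energy, above the reactant at its lowest located minimum. After that stands a 10.4 kcal/mol barrier at ωB97M-V/def2-TZVP//B3LYP-D3(BJ)/def2-SVP in the gas phase, in enthalpy, above the reactant at its lowest located minimum. The free-energy figure is a 12.6 kcal/mol barrier at ωB97M-V/def2-TZVP//B3LYP-D3(BJ)/def2-SVP in the gas phase, in free energy (harmonic, 1 atm), above the reactant at its lowest located minimum. On the geometry's own level, going from electronic energy to free energy (harmonic, 1 atm) at B3LYP-D3(BJ)/def2-SVP in the gas phase raises the barrier, counted from the reactant at its lowest located minimum, by 1.5 kcal/mol.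

The treatment of low modes after Grimme gives each vibration an entropy between that of a harmonic oscillator and that of a free rotor, nearer the rotor the softer the vibration, while zero-point energy and enthalpy stay harmonic. With that treatment the step has an 11.8 kcal/mol barrier at ωB97M-V/def2-TZVP//B3LYP-D3(BJ)/def2-SVP in the gas phase, in free energy (low modes after Grimme, 1 atm), above the reactant at its lowest located minimum.

Now the standard state. The harmonic figure becomes a 12.6 kcal/mol barrier at ωB97M-V/def2-TZVP//B3LYP-D3(BJ)/def2-SVP in the gas phase, in free energy (harmonic, 1 M), above the reactant at its lowest located minimum. The low-mode figure becomes an 11.8 kcal/mol barrier at ωB97M-V/def2-TZVP//B3LYP-D3(BJ)/def2-SVP in the gas phase, in free energy (low modes after Grimme, 1 M), above the reactant at its lowest located minimum.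

Next, the levels: one set of structures, the saddle point and the minima on both sides as optimised at B3LYP-D3(BJ)/def2-SVP, gives a barrier in electronic energy above the reactant at its lowest located minimum in the gas phase of 7.1 kcal/mol at B3LYP-D3(BJ)/def2-SVP, 9.6 kcal/mol at B3LYP/6-31G(d), 10.0 kcal/mol at M06-2X/6-311+G(d,p), 9.0 kcal/mol at ωB97X-D/def2-SVP and 11.1 kcal/mol at ωB97M-V/def2-TZVP. Set against the geometry's own level, going from B3LYP-D3(BJ)/def2-SVP to B3LYP/6-31G(d)//B3LYP-D3(BJ)/def2-SVP, in electronic energy in the gas phase, raises the barrier, counted from the reactant at its lowest located minimum, by 2.5 kcal/mol. Likewise, going from B3LYP-D3(BJ)/def2-SVP to M06-2X/6-311+G(d,p)//B3LYP-D3(BJ)/def2-SVP, in electronic energy in the gas phase, raises the barrier, counted from the reactant at its lowest located minimum, by 2.9 kcal/mol. And going from B3LYP-D3(BJ)/def2-SVP to ωB97X-D/def2-SVP//B3LYP-D3(BJ)/def2-SVP, in electronic energy in the gas phase, raises the barrier, counted from the reactant at its lowest located minimum, by 1.9 kcal/mol.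

Last come the continuum models. Going from the gas phase to a conductor-like polarizable continuum model of acetonitrile at B3LYP-D3(BJ)/def2-SVP, in electronic energy, raises the barrier, counted from the reactant at its lowest located minimum, by 1.2 kcal/mol, and going from the gas phase to the SMD (solvation model based on density) continuum model of acetonitrile at B3LYP-D3(BJ)/def2-SVP, in electronic energy, moves the barrier, counted from the reactant at its lowest located minimum, by 0.8 kcal/mol: the two values count as about the same. Going from the gas phase to a conductor-like polarizable continuum model of toluene at B3LYP-D3(BJ)/def2-SVP, in electronic energy, moves the barrier, counted from the reactant at its lowest located minimum, by 0.7 kcal/mol: the two values count as about the same, and going from the gas phase to the SMD (solvation model based on density) continuum model of toluene at B3LYP-D3(BJ)/def2-SVP, in electronic energy, moves the barrier, counted from the reactant at its lowest located minimum, by 0.2 kcal/mol: the two values count as about the same.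

Where does the step lead? It has a reaction energy of -24.6 kcal/mol at ωB97M-V/def2-TZVP//B3LYP-D3(BJ)/def2-SVP in the gas phase, in electronic energy, between the minima at the two ends of the path. The geometry's own level gives a reaction energy of -22.7 kcal/mol at B3LYP-D3(BJ)/def2-SVP in the gas phase, in electronic energy, between the minima at the two ends of the path.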